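Look at the reaction as drawn: `FC(F)[CH2:6][OH:3].C[C:8](C)=[N:9]c1cccc(Cl)c1>>FC(F)[CH:6]=[O:3].C[CH:8](C)[NH:9]c1cccc(Cl)c1`. On the left you have the alcohol `[OH:3][CH2:6]C(F)F`, with a difluoromethyl group on C6, and the imine `C[C:8](C)=[N:9]c1cccc(Cl)c1`, whose C8 carries two methyl groups and whose N9 carries a 3-chlorophenyl ring. H6 must pass from C6 to C8, and H3 must pass from O3 to N9. Now make one change: put an ethyl group on N9 in place of the ring, which gives the imine `CC[N:9]=[C:8](C)C`. Where does that change sit? It sits on N9, an atom that gains a bond, and next to C8, which gains one as well.

What would you expect from the structures alone? The forecaster reasoned that hydride delivery to C8 was the demanding part of the motion. It thought the 3-chlorophenyl ring would pull density out of the imine and make C8 a better electrophile. It also expected that ring to spread the negative charge gathering on N9. The forecaster argued that the ethyl group would leave C8 less electrophilic and offer no such spreading. The forecaster concluded that the 3-chlorophenyl member would have the lower barrier, and it guessed a size for the gap.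

Now the energies. The level is ωB97M-V/def2-TZVP//B3LYP-D3(BJ)/def2-SVP in the gas phase, the energies are given in electronic energy and a barrier is counted from the separated molecules, unless something else is named. The blind forecast that the 3-chlorophenyl member would have the lower barrier does not hold: the barrier in electronic energy above the separated molecules at ωB97M-V/def2-TZVP//B3LYP-D3(BJ)/def2-SVP in the gas phase for the 3-chlorophenyl member, 28.9 kcal/mol, is higher than that for the ethyl member, 25.0 kcal/mol. On the size of the gap, the blind forecast of 3.0 kcal/mol for the gap by which the 3-chlorophenyl member would lie below the other, both barriers taken in electronic energy above the separated molecules at ωB97M-V/def2-TZVP//B3LYP-D3(BJ)/def2-SVP in the gas phase, came out 6.9 kcal/mol too large. Set the two members side by side: the barrier in electronic energy above the separated molecules at ωB97M-V/def2-TZVP//B3LYP-D3(BJ)/def2-SVP in the gas phase of the 3-chlorophenyl member lies 3.9 kcal/mol above that of the ethyl member. Where does each step end? The reaction energy in electronic energy between the separate, relaxed molecules of the two sides at ωB97M-V/def2-TZVP//B3LYP-D3(BJ)/def2-SVP in the gas phase for the ethyl member, 5.0 kcal/mol, is higher than that for the 3-chlorophenyl member, 3.2 kcal/mol.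

Next, the transition states, with one convention for the bonds: bond orders are Wiberg bond orders in the IAO basis, at B3LYP-D3(BJ)/def2-SVP. The transition state is central in both members. How long are the reacting bonds, then? The calculation gives the 3-chlorophenyl member lengths of 1.51 Å for H6-C8 and 1.08 Å for H3-N9 and 1.26 Å for H6-C6 and 1.56 Å for O3-H3 at the transition state of the 3-chlorophenyl member. The ethyl member shows lengths of 1.53 Å for H6-C8 and 1.06 Å for H3-N9 and 1.26 Å for H6-C6 and 1.62 Å for O3-H3 at the transition state of the ethyl member. The two members are about the same in the H6-C8 distance, the H3-N9 distance, the H6-C6 distance, the share of its change in bond order that H6-C8 has made, the share of its change in bond order that H3-N9 has made, the share of its change in bond order that H6-C6 has made and the share of its change in bond order that O3-H3 has made, all at the transition state.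

Now you can look inside each member, beginning with the ethyl one. O3-H3 and H3-N9 are about equally far along at the transition state of the ethyl member, and at the transition state of the ethyl member, H6-C8 is less advanced than H3-N9. Turn to the ring on N9. O3-H3 and H3-N9 are about equally far along at the transition state of the 3-chlorophenyl member, and H3-N9 is further along than H6-C8 at the transition state of the 3-chlorophenyl member. What about the hydrogen in transit, H6? H6-C6 and H6-C8 are about equally far along at the transition state of the ethyl member, and at the transition state of the 3-chlorophenyl member, H6-C6 and H6-C8 are about equally far along.

One distance stands apart in the pair: O3-H3 at the transition state of the ethyl member, 1.62 Å, is longer than that bond at the transition state of the 3-chlorophenyl member, 1.56 Å. Does the O3-H3 distance at the transition state go along with the barrier here?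

In this pair the lower barrier in electronic energy above the separated molecules at ωB97M-V/def2-TZVP//B3LYP-D3(BJ)/def2-SVP in the gas phase goes with the longer O3-H3 distance at the transition state.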